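The bonds at stake can be read off the labels of `C/[C:4](c1cccc(C#N)c1)=[S+:7]\[O-:8].FC(F)(F)[C:3]#[CH:1]>>C[C@@:4]1(c2cccc(C#N)c2)[S:7][O:8][CH:1]=[C:3]1C(F)(F)F`. C4-C3 forms, and O8-C1 forms. The C4-S7 double bond drops to a single bond, and C3-C1, a triple bond in the alkyne, drops to a double bond. C4, S7, O8, C1 and C3 end up in a five-membered ring, with the trifluoromethyl group on C3 and the methyl and cyanophenyl groups on C4.

As drawn, from left to right, this step is a 1,3-dipolar cycloaddition of a sulfine (a thiocarbonyl oxide) to an alkyne.

A careful reader now asks what "the barrier" of this step stands for. How high is it? From which starting point is it counted? And what becomes of the number when the method changes and the structures stay?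

The level is ωB97M-V/def2-TZVP//B3LYP-D3(BJ)/def2-SVP in the gas phase and the energies are given in electronic energy, unless something else is named; a barrier is counted from the separated molecules. On that convention the calculation finds a barrier in electronic energy above the separated molecules at ωB97M-V/def2-TZVP//B3LYP-D3(BJ)/def2-SVP in the gas phase that comes to 17.4 kcal/mol.

What other starting point does the path offer? The two partners also form a complex, a minimum at the reactant end of the path. The step faces a barrier in electronic energy above the complex of the two partners at ωB97M-V/def2-TZVP//B3LYP-D3(BJ)/def2-SVP in the gas phase that comes to 23.9 kcal/mol.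

How far apart do the two zeros lie? Counted from the complex of the two partners the barrier in electronic energy at B3LYP-D3(BJ)/def2-SVP in the gas phase is 9.8 kcal/mol higher than counted from the separated molecules. Keep basis-set superposition in mind: with a double-zeta basis, partners that sit close use each other's basis functions, so the complex and the saddle point both come out a few kcal/mol too low relative to the separated molecules.

Now the method. The saddle point and the minima stay as they are, and only the energy is taken anew. What does each choice give? Keeping the structures of the saddle point and of the minima on both sides as B3LYP-D3(BJ)/def2-SVP gave them, the barrier in electronic energy above the separated molecules in the gas phase is 6.8 kcal/mol at B3LYP-D3(BJ)/def2-SVP, 6.9 kcal/mol at B3LYP-D3(BJ)/6-31G(d), 16.4 kcal/mol at B3LYP-D3(BJ)/def2-TZVP, 10.2 kcal/mol at M06-2X/6-31G(d) and 17.4 kcal/mol at ωB97M-V/def2-TZVP.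

How far does each of these stand from the level that supplied the geometries? Take them one at a time. Set against B3LYP-D3(BJ)/def2-SVP, B3LYP-D3(BJ)/6-31G(d)//B3LYP-D3(BJ)/def2-SVP moves the barrier, counted from the separated molecules, by 0.1 kcal/mol, which counts as about the same, both in electronic energy in the gas phase. The next comparison keeps the same reference. Set against B3LYP-D3(BJ)/def2-SVP, B3LYP-D3(BJ)/def2-TZVP//B3LYP-D3(BJ)/def2-SVP raises the barrier, counted from the separated molecules, by 9.6 kcal/mol, both in electronic energy in the gas phase. One comparison remains. Set against B3LYP-D3(BJ)/def2-SVP, M06-2X/6-31G(d)//B3LYP-D3(BJ)/def2-SVP raises the barrier, counted from the separated molecules, by 3.4 kcal/mol, both in electronic energy in the gas phase.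

That leaves the far end of the path, where the five-membered ring is closed. What has to be known there is the energy of the product against the reactant end.

The step shows a reaction energy in electronic energy between the minima at the two ends of the path at ωB97M-V/def2-TZVP//B3LYP-D3(BJ)/def2-SVP in the gas phase that comes to -48.5 kcal/mol. It also has a reaction energy in electronic energy between the minima at the two ends of the path at B3LYP-D3(BJ)/def2-SVP in the gas phase that comes to -55.9 kcal/mol.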